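The question is how high the barrier of the step `COC(OC)[CH2:5][OH:8].C/[CH:4]=[N:6]/C>>COC(OC)[CH:5]=[O:8].C[CH2:4][NH:6]C` is and what its transition state looks like.

The forecaster could see the structures, the bonds that change, the level and the medium, and it could see no number of the calculation. The step drawn here, read from left to right, is an uncatalysed transfer of two hydrogens from an alcohol to an imine. Partner A is `COC([CH2:5][OH:8])OC`, which bears C5, H5, O8 and H8, and partner B is `C/[CH:4]=[N:6]/C`, which bears C4 and N6.

The drawings can be read directly. In partner A, C5 carries H5 and the hydroxyl group O8-H8, and the neighbouring carbon carries two methoxy groups. In partner B, C4 is double-bonded to N6, and each of these two atoms carries a methyl group. H5 must go from C5 to C4, and H8 must go from O8 to N6. Two bonds form, H5-C4 and H8-N6, and two break, H5-C5 and O8-H8. Meanwhile C5-O8 rises to a double bond and C4-N6 drops to a single bond.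

From these structures the forecaster reasoned that H5 would travel as a hydride-like fragment and that H8 would travel as a proton. The forecaster argued that the two oxygens on the carbon next to C5 should make H5 less willing to leave. It expected the hydride motion between two carbon atoms to demand bond reorganization, and it reasoned that this demand would be the main part of the barrier. The forecaster judged that the nitrogen lone pair should accept a proton easily, so the proton motion should run slightly ahead of the hydride motion. It expected H8-N6 to be further along at the transition state on that account, and it expected H5-C5 to be stretched. The forecaster judged the trade of a carbon-nitrogen double bond for a carbon-oxygen double bond to be close to thermoneutral. It concluded that the transition state should lie near the middle of the path. From this reasoning it guessed a figure for the barrier and a length for each of those two bonds.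

Now to the calculation, starting with the shape of the path. The path runs in one stage. The saddle point carries a single imaginary frequency of 825i cm-1.

Next come the lengths, taken atom by atom. At N6 the optimised structures give H8-N6 at 1.02 Å at the product end of the path and H8-N6 at 1.11 Å at the transition state. The forecast of 1.30 Å for H8-N6 is 0.19 Å longer than the calculated value. For the carbon that hands over its hydrogen, the computed path has H5-C5 at 1.11 Å at the reactant end of the path and H5-C5 at 1.27 Å at the transition state. The forecast of 1.40 Å for H5-C5 is 0.13 Å longer than the calculated value. At O8 the computed path has O8-H8 at 0.99 Å at the reactant end of the path and O8-H8 at 1.46 Å at the transition state. The receiving carbon C4 has H5-C4 at 1.53 Å and H5-C4 at 1.12 Å at the product end of the path.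

How far have the bonds come by the saddle point? The bond orders are of Wiberg's kind, in the IAO basis and the charges are IAO charges, at B3LYP-D3(BJ)/def2-SVP. The two forming bonds stand at an H5-C4 bond order of 0.32 at the transition state and an H8-N6 bond order of 0.66. The two breaking bonds stand at an H5-C5 bond order of 0.59 and an O8-H8 bond order of 0.23. The carbon-oxygen and carbon-nitrogen bonds show a C5-O8 bond order of 1.32 and a C4-N6 bond order of 1.41. On the forming side, H5-C4 has made 34% of its change in bond order, and H8-N6 has made 71% of its change in bond order. On the breaking side, H5-C5 has made 37% of its change in bond order, and O8-H8 has made 71% of its change in bond order. The four forming and breaking bonds have made 53% of their change in bond order on average, and the saddle point has a synchronicity of 0.78 at the transition state. The blind forecast that the transition state would be central holds: the transition state is central. Along the path H5-C5 lags behind H8-N6, and along the path H5-C5 lags behind O8-H8.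

Charge passes between the molecules as well: partner B has given up 0.07 e of charge at the transition state, and partner A has taken up 0.07 e of charge at the transition state.

The energies remain. Unless something else is named, an energy here is an electronic energy at ωB97M-V/def2-TZVP on geometries from B3LYP-D3(BJ)/def2-SVP in the gas phase, and a barrier is counted from the separated molecules. Between the two sides of the step the calculation finds a reaction energy of 2.4 kcal/mol in electronic energy between the separate, relaxed molecules of the two sides at ωB97M-V/def2-TZVP//B3LYP-D3(BJ)/def2-SVP in the gas phase. The cost of the saddle point can be split by partner. The 76.4 kcal/mol of electronic energy to distort partner A, the 11.0 kcal/mol of electronic energy to distort partner B and the electronic interaction energy of -68.5 kcal/mol between them add up to the barrier of 18.9 kcal/mol in electronic energy above the separated molecules at B3LYP-D3(BJ)/def2-SVP in the gas phase. The barrier itself comes at the end. Keeping the structures of the saddle point and of the minima on both sides as B3LYP-D3(BJ)/def2-SVP gave them, the barrier in electronic energy above the separated molecules in the gas phase is 18.9 kcal/mol at B3LYP-D3(BJ)/def2-SVP, 29.5 kcal/mol at M06-2X/6-311+G(d,p), 22.5 kcal/mol at PBE0-D3(BJ)/def2-TZVP, 22.8 kcal/mol at ωB97X-D/def2-SVP and 29.5 kcal/mol at ωB97M-V/def2-TZVP. The blind forecast of 33.0 kcal/mol for the barrier in electronic energy above the separated molecules at ωB97M-V/def2-TZVP//B3LYP-D3(BJ)/def2-SVP in the gas phase lies 3.5 kcal/mol over the calculated value.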